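What do the drawn structures say before any number is asked for? The reactant `CN(O)[CH2:1][CH2:7][O:4][CH3:6]` carries on C1 a nitrogen that bears a methyl group and a hydroxyl group. C1 is bonded to the methylene carbon C7. C7 is bonded to the ether oxygen O4, and O4 bears the methyl carbon C6. The products are `[CH2:7]=[CH:1]N(C)O`, `[CH2:6]=[O:4]` and `[H][H]`. Three bonds break: C1-H1 breaks, C7-O4 breaks, C6-H6 breaks. One bond forms: H1-H6 forms. C7-C1 rises to a double bond, and C6-O4 rises to a double bond. The reacting atoms form a ring of six atoms at the transition state.

What would one guess without a computer? The forecaster reasoned that joining two hydrogens that both sit on carbon should be hard, since it thought neither to be markedly protic. It reasoned that O4 could let H6 leave with hydride character, and that the nitrogen on C1 would help the new double bond. The forecaster judged that the same nitrogen would make H1 hydridic as well, so that the polarity match should be poor. A very high barrier was therefore expected. The forecaster pictured C1-H1 as moderately stretched and the two hydrogens as clearly further apart than in dihydrogen. It expected C1-H1 to be slightly further along than H1-H6, because a hydrogen caught between carbon and a partner hydrogen should lose its old bond before the new one is developed.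

The saddle point and the energies are the RGD1 data set's: electronic energies at B3LYP-D3/TZVP in the gas phase, each side as the set optimised it, each molecule on its own. The set assigned the saddle point to this reaction with a trained classifier and reports no path followed from it at a DFT level. Bond orders (Wiberg, IAO basis) and IAO charges are ours, at B3LYP-D3(BJ)/def2-SVP on the set's geometries.

How long are the four bonds at the saddle point? The optimised structure has 0.97 Å for H1-H6 and 1.42 Å for C1-H1 and 2.25 Å for C7-O4 and 1.35 Å for C6-H6 at the transition state. For the new bond between the hydrogens, the forecast of 0.98 Å for H1-H6 is 0.01 Å longer than the calculated value and counts as a hit. The forecast of 1.40 Å for C1-H1 is 0.02 Å shorter than the calculated value and counts as a hit.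

How far has each bond come? By the bond orders, C7-O4 stands at 69% of its change in bond order, and H1-H6 stands at 38% of its change in bond order. The ether bond can be set against the new bond: at the transition state, H1-H6 is less advanced than C7-O4. For the remaining two, C1-H1 stands at 56% of its change in bond order at the transition state, and C6-H6 stands at 48% of its change in bond order. Turning to the pair at H1: the blind forecast that C1-H1 would be further along than H1-H6 at the transition state has the numbers leaning in its favour: they put C1-H1 ahead, though not by enough on every measure for a firm call. Where does the saddle point stand between the two sides? The transition state is central.

How high is the climb? The calculation finds a barrier of 76.8 kcal/mol above the reactant. As to that height, the blind forecast of 90.0 kcal/mol for the barrier lies 13.2 kcal/mol over the calculated value. How do the two sides compare? The step comes with a reaction energy of 40.8 kcal/mol. That leaves, for the way back, a 36.0 kcal/mol reverse barrier above the separate products.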